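Bonds to make and break, read off by label from `O=[C:5]([OH:2])[CH:3]1CC[C:4]1=[O:9]>>C1C[CH:3]=[C:4]1[OH:9].O=[C:5]=[O:2]`: O9-H2 to make, O2-H2 and C3-C5 to break. A hydrogen-oxygen bond forms, a carbon-carbon bond breaks, a hydrogen-oxygen bond breaks, a carbon-carbon single bond becomes a double bond, a carbon-oxygen single bond becomes a double bond and a carbon-oxygen double bond becomes a single bond: this step and the other members of its class, steps that start from one molecule, taken from two public data sets and computed anew, share this pattern of bonds. Membership goes by the changing bonds and by which of them share an atom, not by what else the molecule bears; the largest member has 10 non-hydrogen atoms.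

The starting molecule is a cyclobutanone carrying a carboxylic acid group on the ring carbon next to the carbonyl. The four-membered ring holds C3, C4 and two methylene carbons. C4 is the ketone carbon and bears O9 as its double-bonded oxygen. C3 bears one hydrogen and, outside the ring, C5, the acid carbon. C5 carries O2 as its hydroxyl oxygen, with H2 on O2, and a second oxygen, doubly bonded, that has no label. H2 passes from O2 to O9, C3-C5 breaks, C5-O2 rises to a double bond, C3-C4 rises to a double bond and C4-O9 drops to a single bond. At the saddle point the reacting atoms form a ring of six atoms: H2, O2, C5, C3, C4 and O9. One molecule goes in and two come out: carbon dioxide, made of C5, O2 and the unlabelled oxygen, and a cyclobutene ring whose new C3-C4 double bond has a hydroxyl group, O9 with the former H2, on C4 and one hydrogen on C3.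

The geometries come from B3LYP-D3(BJ)/def2-SVP; the barriers, electronic energies in the gas phase, count from the minimum at the reactant end of the path. This step's barrier is 28.7 kcal/mol at M06-2X/def2-TZVP and 29.7 kcal/mol at ωB97M-V/def2-TZVP: it moves by +1.0 kcal/mol. Of its class 36 steps are computed alike: for them that move has a median of +1.7 kcal/mol, and eight of ten lie between +0.9 kcal/mol and +2.2 kcal/mol: this step lies inside that span. To estimate the barrier at ωB97M-V/def2-TZVP of a next step computed alike, take its barrier at M06-2X/def2-TZVP, add the median of the class and keep 0.8 kcal/mol as allowance; eight of ten or more of the counted steps lay inside. With nothing added this step's barriers at M06-2X/def2-TZVP and at ωB97M-V/def2-TZVP lie 1.0 kcal/mol apart; adding the median gives 30.4 kcal/mol and leaves 0.7 kcal/mol: within the allowance. This step belongs to the 36 steps counted.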